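At the reactant end of the path all bonds stand as drawn in `N#Cc1ccc([C@@:4]2(c3ccccc3)[CH2:5][C:9](=O)[O:1]2)cc1`, a molecule that holds a four-membered ring. The ring is made of C4, C5, C9 and O1. C4 carries a phenyl group and a second phenyl ring with a cyano group at its para position, and it has no hydrogen. C5 is a methylene carbon. C9 carries the carbonyl oxygen of the ring ester, and O1 links C9 back to C4.

The step as drawn is `N#Cc1ccc([C@@:4]2(c3ccccc3)[CH2:5][C:9](=O)[O:1]2)cc1>>N#Cc1ccc([C:4](c2ccccc2)=[O:1])cc1.O=[C:9]=[CH2:5]`. As drawn, from left to right, this step is a [2+2] cycloreversion of a beta-lactone to a ketene and a carbonyl compound.

Reading the two sides against each other gives the bonds that change. C5-C4 breaks and O1-C9 breaks, so the ring comes apart into two molecules. C4-O1 rises to a double bond in the carbonyl compound, and C5-C9 rises to a double bond in the ketene. Of the four ring bonds, two break and two rise to double bonds. The carbonyl oxygen on C9 stays where it is and becomes the oxygen end of the ketene, and C5 becomes its methylene end. O1, which has two single bonds in the ring, becomes the carbonyl oxygen on C4. The two aryl groups stay on C4 on both sides, and the drawn stereocentre at C4 is gone in the carbonyl compound, where C4 has three neighbours.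

Three questions stand open. How high is the barrier between the two ends of the path? Where does the transition state lie in the stretch in which the bonds change? And do C5-C4 and O1-C9 break together or one after the other?

Unless something else is named, an energy here is an electronic energy at B3LYP-D3(BJ)/def2-SVP in the gas phase, and a barrier is counted from the minimum at the reactant end of the path. By bond order is meant the Wiberg bond order in the IAO basis.

The two ring bonds that break are the ones to look at on the climb. At 26% of the stretch of the path in which the bonds change the electronic energy at B3LYP-D3(BJ)/def2-SVP in the gas phase is 34.3 kcal/mol above the minimum at the reactant end of the path, with C5-C4 at 2.05 Å (bond order 0.67), O1-C9 at 1.42 Å (0.90).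

Next comes the top of the climb, and with it the question of position. The transition state lies at 52% of the stretch of the path in which the bonds change. Judged by how far the bond changes have come, the transition state is central. The climb to this saddle point comes out as a 41.9 kcal/mol barrier in electronic energy above the minimum at the reactant end of the path at B3LYP-D3(BJ)/def2-SVP in the gas phase. Beside it stands a 51.4 kcal/mol barrier in electronic energy above the minimum at the reactant end of the path at ωB97M-V/def2-TZVP//B3LYP-D3(BJ)/def2-SVP in the gas phase.

What do the two breaking ring bonds look like at the saddle point itself? At 52% of the stretch of the path in which the bonds change the electronic energy at B3LYP-D3(BJ)/def2-SVP in the gas phase is 41.9 kcal/mol above the minimum at the reactant end of the path, with C5-C4 at 2.44 Å (bond order 0.30), O1-C9 at 1.52 Å (0.72). C5-C4 is further along than O1-C9 at the transition state.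

That leaves the question of sequence, which concerns the whole stretch. Along the path the bonds change in one stage. Along the path O1-C9 lags behind C5-C4. C5-C4 is half changed at 39% of the stretch of the path in which the bonds change, and O1-C9 is half changed at 66% of that stretch.

Beyond the saddle point the same two bonds come up once more. At 99% of the stretch of the path in which the bonds change the electronic energy at B3LYP-D3(BJ)/def2-SVP in the gas phase is 28.3 kcal/mol above the minimum at the reactant end of the path, with C5-C4 at 2.84 Å (bond order 0.02), O1-C9 at 2.18 Å (0.10).

At 99% of that stretch the path is not yet at its end: the energy there lies 10.0 kcal/mol above the minimum at the product end of the path. The step has a reaction energy in electronic energy between the minima at the two ends of the path at B3LYP-D3(BJ)/def2-SVP in the gas phase that comes to 18.3 kcal/mol.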